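Which bonds have to be made and broken, and between which labelled atoms, in `CC(C)[C:4]1=[CH:8][C@:7]2(C)[N:2]=[N:6][C@H:9]1[N:11]=[N:5]2>>CC(C)[c:4]1[cH:9][n:6][n:2][c:7](C)[cH:8]1.[N:11]#[N:5]`?

As drawn, from left to right, this step is a retro-Diels-Alder loss of dinitrogen from the bicyclic adduct of an azine and an alkyne.

Two bonds break, C7-N5 and N11-C9. No pair of atoms that is unbonded on the left is bonded on the right.

What stands on the left? One molecule, `CC(C)[C:4]1=[CH:8][C@:7]2(C)[N:2]=[N:6][C@H:9]1[N:11]=[N:5]2`, a bicycle with C7 and C9 as its bridgeheads. The two bonds that break tie N5 to C7 and N11 to C9, and a double bond joins N5 to N11, which makes these two nitrogens one bridge of two atoms.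

What stands on the right? Two molecules: dinitrogen, `[N:11]#[N:5]`, in which N5-N11 is a triple bond, and `C[c:7]1[cH:8][c:4](C(C)C)[cH:9][n:6][n:2]1`, a pyridazine whose six-membered ring is made of C4, C9, N6, N2, C7 and C8.

How are the bonds of that ring drawn on each side? On the left, N2-N6 and C4-C8 are double bonds, and C7-N2, C7-C8, C9-N6 and C9-C4 are single bonds. On the right, all six are bonds of an aromatic ring.

What sits at the reacting atoms? C7 bears a methyl group and C9 a hydrogen. Both are stereocentres on the left, and neither is one on the right. In the bridge beside them, C4 bears an isopropyl group and C8 a hydrogen.

The class is one in which one molecule becomes two; the two reaction energies told here are taken between the separate, relaxed molecules of the two sides, as the product side's energy less the reactant side's; geometries, harmonic frequencies and energies are all computed at B3LYP-D3(BJ)/def2-SVP in the gas phase; 298.15 K, every species an ideal gas at 1 atm. This step's reaction energy is -58.6 kcal/mol in electronic energy and -73.0 kcal/mol in free energy: a correction of -14.4 kcal/mol. By itself the entropy term is -13.5 kcal/mol: each of the two products has translation and rotation of its own, where the one reactant had a single share; beside the entropy term stands -0.9 kcal/mol of zero-point energy and thermal enthalpy. Across all classes, over 8,144 computed steps in which one molecule becomes two (none larger than 24 non-hydrogen atoms), the corrections centre on a median of -15.1 kcal/mol, with four in five between -17.1 kcal/mol and -13.3 kcal/mol; so a step of no known class is estimated by its electronic reaction energy less 15.1 kcal/mol, with 2.0 kcal/mol as the margin. That margin comes from the steps counted, most of which lose a small molecule, and does not hold for every class: many steps that split a molecule take off about 18 kcal/mol. Narrowed to this class (44 counted steps) the median correction is -13.4 kcal/mol and four in five fall between -14.2 kcal/mol and -13.1 kcal/mol; this step's own correction lies under that range. With the class known, take 13.4 kcal/mol off a further step's electronic reaction energy to get the one in free energy, with a margin of 0.8 kcal/mol (how far that range reaches from its median); such a margin covers the correction alone and says nothing of how accurate either reaction energy is. Here the rule by the count of molecules yields -73.7 kcal/mol and the calculation -73.0 kcal/mol: a gap of 0.7 kcal/mol, inside that rule's margin of 2.0 kcal/mol. By the class's rule the estimate is -58.6 kcal/mol less 13.4 kcal/mol, or -72.0 kcal/mol: a gap of 1.0 kcal/mol to the computed -73.0 kcal/mol, outside that rule's margin of 0.8 kcal/mol; here the coarser rule comes nearer.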